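`C[O:8][C@@H:2](C)[C@:1](C)(N)[CH2:5]N`

The forecaster's first thought, as I retell it: two groups would swap places across the bond between C1 and C2. Let me check that against the drawing. I start from `C[O:8][C@@H:2](C)[C@:1](C)(N)[CH2:5]N` and I must arrive at `C[O:8][C@:1](C)(N)[C@@H:2](C)[CH2:5]N`. C1 carries a methyl group, an amino group and the aminomethyl carbon C5. C2 carries a methyl group, a hydrogen and the methoxy oxygen O8. In the product O8 sits on C1 and C5 sits on C2. Four bonds change. C2-C5 forms. C1-O8 forms. C1-C5 breaks. C2-O8 breaks. The four reacting atoms close a ring of four atoms at the transition state.

Now the reasoning from the structures alone. The forecaster reasoned that no hydrogen moves and that no intermediate would appear. It reasoned that a single transition state should carry the whole exchange. Both migrating groups would then be partly bound to both carbons at once. The forecaster judged such an exchange to be costly, since two sigma bonds would be partly broken at the same moment and the overlap in the four-membered arrangement should be poor. Some relief was expected. The forecaster thought that positive charge developing on C1 could be taken up by the lone pair of the amino nitrogen. It reasoned that the incoming oxygen could donate a lone pair to the same carbon. The forecaster pictured oxygen as an atom that would bridge two carbons with less cost than an alkyl carbon would. It expected the bridging of the aminomethyl carbon to be the expensive part. For the geometry, the forecaster expected a stretched breaking bond from C1 to C5. It expected a tighter contact from C1 to O8, since oxygen was thought to be the smaller atom and the one that should bridge with greater ease. The forecaster assumed that the two ends would lie close in energy and that the exchange would be nearly symmetric, so the transition state should sit midway.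

Now I go through the calculation, geometry to begin with. I take the carbon-carbon bond that breaks. The optimised structures show a C1-C5 distance of 1.56 Å at the reactant end of the path and a C1-C5 distance of 2.26 Å at the transition state. The forecast of 2.15 Å for C1-C5 came out 0.11 Å too short, which counts as a hit. Next the new bond to oxygen. At the saddle point I find a C1-O8 distance of 2.43 Å. For that contact, the forecast of 1.95 Å for C1-O8 came out 0.48 Å too short.

Next question: how far has each bond come? One convention before I go on: by bond order is meant the Wiberg bond order in the IAO basis, by charge the IAO charge, at B3LYP-D3(BJ)/def2-SVP. C2-O8 stands at 80% of its change in bond order at the transition state, and C1-C5 stands at 73% of its change in bond order. On the forming side, C2-C5 stands at 32% of its change in bond order, and C1-O8 stands at 4% of its change in bond order. Across the set, the four forming and breaking bonds have made 47% of their change in bond order on average. Where the saddle point lies on the path: the blind forecast that the transition state would be central holds: the saddle point is central.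

Oxygen is worth a look. The computed charges are a charge of -0.40 e on O8 at the reactant end of the path and a charge of -0.70 e on O8 at the transition state.

Now the energy. A note on bookkeeping: energies are given in electronic energy at ωB97M-V/def2-TZVP//B3LYP-D3(BJ)/def2-SVP in the gas phase, unless something else is named, and a barrier is counted from the minimum at the reactant end of the path. The calculation yields a -9.0 kcal/mol reaction energy in electronic energy between the minima at the two ends of the path at ωB97M-V/def2-TZVP//B3LYP-D3(BJ)/def2-SVP in the gas phase. At this level the two ends lie further apart in energy than the forecaster assumed. The climb comes out as an 81.2 kcal/mol barrier in electronic energy above the minimum at the reactant end of the path at ωB97M-V/def2-TZVP//B3LYP-D3(BJ)/def2-SVP in the gas phase. On the height, the blind forecast of 55.0 kcal/mol for the barrier in electronic energy above the minimum at the reactant end of the path at ωB97M-V/def2-TZVP//B3LYP-D3(BJ)/def2-SVP in the gas phase came out 26.2 kcal/mol too low.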